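How far have the two new carbon-carbon bonds come when this step reaches its saddle point? The step as drawn is `C=C/[CH:2]=[N+:8](\C)[CH2-:9].N#CC[CH:4]=[CH2:3]>>C=C[C@@H:2]1[N:8](C)[CH2:9][C@H:4](CC#N)[CH2:3]1`. As drawn, from left to right, this step is a 1,3-dipolar cycloaddition of an azomethine ylide to an alkene. Here, partner A is `C=C/[CH:2]=[N+:8](/[CH2-:9])C`, which bears C2, N8 and C9, and partner B is `[CH2:3]=[CH:4]CC#N`, which bears C3 and C4.

Start with the drawing. Partner A carries a vinyl group on C2 and a methyl group on N8, and C9 is a methylene end. Partner B is an alkene: C3 is its methylene end, and C4 bears the cyanomethyl group. C2-C3 forms and C9-C4 forms, so a ring of five atoms closes, running through C2, N8, C9, C4 and C3. C2-N8 drops to a single bond, and C3-C4 drops to a single bond. The formal charges on N8 and C9 are gone in the product.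

That leaves some open questions. How long are the forming bonds at the saddle point, and where does it lie on the path? Which partner gives electrons? What does it cost to bend each partner into shape?

At the transition state the reacting atoms form a ring of five atoms, and the shape is endo. The optimised structure has lengths of 2.46 Å for C2-C3 and 2.36 Å for C9-C4 at the transition state. In the finished ring the calculation has C2-C3 at 1.56 Å at the product end of the path and C9-C4 at 1.56 Å.

Bond orders tell how far each bond has come, and the bond orders are of Wiberg's kind, in the IAO basis and the charges are IAO charges, at B3LYP-D3(BJ)/def2-SVP. In this structure, the bond order of C2-C3 at the transition state, 0.25, and that of C9-C4, 0.30, are about the same. The bonds already present in the partners appear as C2-N8 with a bond order of 1.27 at the transition state, C3-C4 with a bond order of 1.63 and N8-C9 with a bond order of 1.32. On the forming bonds, the two forming bonds have made 25% of their change in bond order on average. Placed on the path, the transition state is early. Does the path stop at an intermediate on the way? In the calculation, along the path the bonds change in one stage.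

Next, the flow of electrons. At the saddle point, partner A has given up 0.16 e of charge at the transition state, and partner B has taken up 0.16 e of charge at the transition state. Before any energies, a word on how they are counted: energies are given in electronic energy at ωB97M-V/def2-TZVP//B3LYP-D3(BJ)/def2-SVP in the gas phase and a barrier is counted from the separated molecules, unless something else is named. For the frontier orbitals, the gap from the HOMO of partner A to the LUMO of partner B at B3LYP-D3(BJ)/def2-SVP, 3.7 eV, is smaller than the gap from the HOMO of partner B to the LUMO of partner A at B3LYP-D3(BJ)/def2-SVP, 7.0 eV. As for the price of bending the two molecules, the electronic distortion energy of partner A at B3LYP-D3(BJ)/def2-SVP in the gas phase, 6.8 kcal/mol, and that of partner B, 6.7 kcal/mol, are about the same.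

How high is the climb? The calculation arrives at a barrier that comes to -2.0 kcal/mol in electronic energy above the separated molecules at ωB97M-V/def2-TZVP//B3LYP-D3(BJ)/def2-SVP in the gas phase. A second count gives a barrier that comes to 4.1 kcal/mol in electronic energy above the complex of the two partners at ωB97M-V/def2-TZVP//B3LYP-D3(BJ)/def2-SVP in the gas phase. Counted from the separated molecules this barrier is negative: the two first bind to a complex 6.1 kcal/mol below them, and the saddle point still lies below where they started.

Where does the step end? The calculation closes it with a -71.9 kcal/mol reaction energy in electronic energy between the separate, relaxed molecules of the two sides at ωB97M-V/def2-TZVP//B3LYP-D3(BJ)/def2-SVP in the gas phase.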